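`CS[C:6](=[S:3])[O:1][c:2]1ccc(OC(C)=O)cc1`

C2-S3 and C2-O1 are the two bonds at issue in `CS[C:6](=[S:3])[O:1][c:2]1ccc(OC(C)=O)cc1>>CS[C:6]([S:3][c:2]1ccc(OC(C)=O)cc1)=[O:1]`.

The step drawn here, read from left to right, is a 1,3 shift of an aryl group from oxygen to sulfur in O-aryl thiono compounds.

What is the reactant? It is a neutral thiono compound built around C6, a carbon with three neighbours: S3 through a double bond, O1 through a single bond, and the sulfur of a methylsulfanyl group through a single bond. S3 has C6 as its only neighbour. O1 has two neighbours, C6 and the ring carbon C2.

What does the aryl group bring to the reacting atoms? It is a six-membered benzene ring. Its carbon C2 carries no hydrogen and stands between two ring carbons that each carry one. Para to C2, the ring bears an acetoxy group, joined to the ring through its single-bonded oxygen.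

Which bonds change, and how? One bond is made and one is broken at C2: C2-S3 forms and C2-O1 breaks. At C6 the drawing changes as well: O1-C6 rises to a double bond, and C6-S3 drops to a single bond. Reactant and product are isomers, with the same atoms in a new connection.

What is new in the product? In `CS[C:6](=[O:1])[S:3][c:2]1ccc(OC(C)=O)cc1`, S3 is a divalent sulfur bearing the ring carbon C2 and C6. C6 is now a carbonyl carbon with O1 as its oxygen and two sulfur atoms as its other neighbours.

In the steps of this class one molecule passes through the saddle point; either barrier is a height above the reactant at its lowest located minimum; energies, harmonic frequencies and geometries are from B3LYP-D3(BJ)/def2-SVP, the gas ideal, 1 atm, 298.15 K.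

Three terms lead from the electronic barrier to the free energy of activation: zero-point energy, thermal enthalpy, and minus the temperature times the entropy, each as a change.

This step's barrier: 41.0 kcal/mol in electronic energy, 40.4 kcal/mol in free energy; the correction is -0.6 kcal/mol.

253 of this class's steps give a median correction of -1.1 kcal/mol; their middle four fifths span -1.8 kcal/mol to -0.4 kcal/mol; the step told here lies inside that range.

To estimate a further step of this class, take 1.1 kcal/mol off its electronic barrier and expect to be within 0.7 kcal/mol, as for at least four in five counted steps.

Applied here the rule yields 39.9 kcal/mol, the calculation 40.4 kcal/mol; that leaves 0.5 kcal/mol, which is inside the margin.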